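Notes for later, one step only. Start at the reactant end of the path, with the two partners as drawn: `C/[N+:6]([CH2-:2])=[CH:8]/[C:5](C)=O.CNC(=O)[CH:9]=[CH2:4]>>CNC(=O)[C@H:9]1[CH2:2][N:6](C)[C@H:8]([C:5](C)=O)[CH2:4]1`. As drawn, from left to right, this step is a 1,3-dipolar cycloaddition of an azomethine ylide to an alkene.

The first partner, `[CH2-:2]/[N+:6](C)=[CH:8]\[C:5](C)=O`, centres on N6. N6 carries a methyl group and a formal positive charge, has a single bond to C2, a methylene end with a formal negative charge, and a double bond to C8. C8 holds one hydrogen and the acetyl group, attached through C5. The second partner, the alkene `[CH2:4]=[CH:9]C(=O)NC`, has two reacting carbons: C4 is its methylene end, and C9 holds one hydrogen and the methylcarbamoyl group.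

Reading across the arrow, two bonds form: C8-C4 and C2-C9. C4-C9 and N6-C8 each drop to a single bond. The ring atoms in the drawn product run N6, C2, C9, C4, C8 and back to N6. The drawn product has a five-membered ring holding one nitrogen and four carbons. The acetyl group stays on C8, the methylcarbamoyl group stays on C9, and the formal charges on N6 and C2 are gone. The transition state on this path is endo, with the methylcarbamoyl group as the reference group.

Energies and bond orders come in from here on. What follows is electronic energy at B3LYP-D3(BJ)/def2-SVP in the gas phase, with each barrier counted from the complex of the two partners, wherever nothing else is named. Bond orders are Wiberg bond orders in the IAO basis.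

Look at the two pairs of carbons that have to join, C8 with C4 and C2 with C9. At 2% of the stretch of the path in which the bonds change, the electronic energy at B3LYP-D3(BJ)/def2-SVP in the gas phase is 1.7 kcal/mol above the complex of the two partners, with C8-C4 at 2.70 Å (bond order 0.10), C2-C9 at 2.77 Å (0.07).

Where does the transition state lie on the path? 41% of the stretch of the path in which the bonds change lies before the transition state. And how far have the two forming bonds come at that point, going by bond order? The two forming bonds have made 30% of their change in bond order at the transition state, on average: by that measure (under 40% early, over 60% late) it is early; where it lies on the way, in per cent of the stretch, is another measure.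

How high is the saddle point? It stands at a barrier of 5.5 kcal/mol above the complex of the two partners, in electronic energy at B3LYP-D3(BJ)/def2-SVP in the gas phase. Beside it goes a barrier of 6.9 kcal/mol above the complex of the two partners, in electronic energy at ωB97M-V/def2-TZVP//B3LYP-D3(BJ)/def2-SVP in the gas phase.

Do C8-C4 and C2-C9 change together or one after the other? Along the path C8-C4 and C2-C9 change together. Along the path the bonds change in one stage. C8-C4 is half changed at 55% of the stretch of the path in which the bonds change, and C2-C9 is half changed at 57% of that stretch.

Then back to C8-C4 and C2-C9. At 96% of the stretch of the path in which the bonds change, the electronic energy at B3LYP-D3(BJ)/def2-SVP in the gas phase is 27.0 kcal/mol below the complex of the two partners, with C8-C4 at 1.68 Å (bond order 0.89), C2-C9 at 1.71 Å (0.88). The path goes on beyond the point at 96% of that stretch: the energy there is still 8.1 kcal/mol above the minimum at the product end of the path. The calculation gives a reaction energy that comes to -35.1 kcal/mol between the minima at the two ends of the path, in electronic energy at B3LYP-D3(BJ)/def2-SVP in the gas phase. For steps of this kind the more reliable ωB97M-V/def2-TZVP puts the reaction energy about 9 kcal/mol lower than B3LYP-D3(BJ)/def2-SVP does, which would make it about -44 kcal/mol for this step.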